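`O=[C:3]1[CH:4]=[C:8](c2ccccc2)[C@@H:6]1C(F)(F)F>>O=[C:3]=[CH:4]/[C:8](c1ccccc1)=[CH:6]\C(F)(F)F`

`CC(=O)O[C@@H:6]1[C:3](=O)[CH:4]=[C:8]1c1ccccc1>>CC(=O)O/[CH:6]=[C:8](/c1ccccc1)[CH:4]=[C:3]=O`

The two reactions shown share their class: either one, taken from left to right as drawn, is an electrocyclic ring opening of a cyclobutenone to a vinylketene.

The single change between the two starting materials sits on C6: a trifluoromethyl group in the trifluoromethyl member, an acetoxy group in the acetoxy member. The left-hand side of each reaction is a four-membered ring, a ketone with a phenyl substituent. Going round that ring from the carbonyl, C3 holds the ketone oxygen and is bonded to C4. C4 carries one hydrogen and is double-bonded to C8. C8 holds the phenyl ring. C6 carries one hydrogen and the changed group, and it is bonded to both C8 and C3. The right-hand side of each reaction is an open chain, with the ketene end at C3 and C4 and the changed group at the far end of the chain.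

Reading the bonds off the two sides, C3-C6 breaks in both members, and no atoms become newly joined. C3-C4 rises to a double bond. C8-C6 rises to a double bond. C4-C8 drops to a single bond.

The changed group sits directly on C6 on both sides of both reactions. On the left-hand side, C6 is a ring atom and one end of the bond that breaks. On the right-hand side, C6 is one end of the new C8-C6 double bond. The trifluoromethyl group is attached to C6 through its carbon, the acetoxy group through an oxygen.

A difference of 1.0 kcal/mol or less is too close to call; above that, the lower reaction energy is the more negative or less positive one; the same structures, those optimised at B3LYP-D3(BJ)/def2-SVP, are used at both levels; both reaction energies are defined alike: the difference between the reactant and the product, each at its lowest located minimum, with the left-hand side subtracted; what is compared throughout is the electronic reaction energy in the gas phase.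

The reaction energies at B3LYP/def2-SVP are 1.5 kcal/mol (the trifluoromethyl member) and -1.9 kcal/mol (the acetoxy member): the acetoxy member is lower in reaction energy by 3.4 kcal/mol.

The trifluoromethyl member has a reaction energy of 0.9 kcal/mol at B3LYP-D3(BJ)/def2-SVP, the acetoxy member one of -2.0 kcal/mol; the acetoxy member's reaction energy is the lower of the two, by 2.9 kcal/mol.

The difference, the acetoxy member's reaction energy less the trifluoromethyl member's, is itself a reaction energy: that of a formal exchange, the acetoxy member's reaction run forwards and the trifluoromethyl member's run backwards.

The shifts from B3LYP/def2-SVP to B3LYP-D3(BJ)/def2-SVP are -0.6 kcal/mol (the trifluoromethyl member) and -0.1 kcal/mol (the acetoxy member); the difference between the two changes by 0.5 kcal/mol, from -3.4 kcal/mol to -2.9 kcal/mol.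

For 350 counted pairs from 307 reactions of the class, the median sizes are 0.6 kcal/mol for the shift of a reaction energy and 0.4 kcal/mol for the change of a difference; in eight pairs out of ten the change stays at 0.8 kcal/mol or less; ranking is possible at B3LYP/def2-SVP for 253 pairs: at B3LYP-D3(BJ)/def2-SVP the ranking comes out the same in 238, opposite in none, too close to call in 15; this pair is one of the pairs counted for the class.

For one more pair from the class, the difference at B3LYP-D3(BJ)/def2-SVP can be put equal to the one at B3LYP/def2-SVP, a rule that is off by 0.8 kcal/mol or less eight times out of ten; of the 253 ranked pairs the ranking survives in 238; a difference changes by 0.4 kcal/mol in the median, a reaction energy on its own shifts by 0.6 kcal/mol: more, though not twice as much; the counts compare one setting with the other and give no verdict on either level.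

This pair's own difference changes by 0.5 kcal/mol between the two settings, within the rule's 0.8 kcal/mol; and the acetoxy member keeps the lower reaction energy from B3LYP/def2-SVP to B3LYP-D3(BJ)/def2-SVP.

How often such an estimate holds was counted on some computed cases of the class; for further cases it may hold less often.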